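`C[N+:3](=[CH2:2])[C-:9](C#N)[CH:6]=[C:8](C)[CH3:5]>>C[N:3]([CH3:2])/[C:9](C#N)=[CH:6]\[C:8](C)=[CH2:5]`

`CC[C-:9]([N+:3](C)=[CH2:2])[CH:6]=[C:8](C)[CH3:5]>>CC/[C:9]([N:3](C)[CH3:2])=[CH:6]/[C:8](C)=[CH2:5]`

Taken from left to right as drawn, each of the two reactions is a [1,6] shift of hydrogen from a methyl group, cis to the dipole on the far carbon of the vinyl group, to the methylene end of a vinyl azomethine ylide, giving an N-methyl-1-aminodiene.

Single change between the two structures: the group on C9, a cyano group in the cyano member, an ethyl group in the ethyl member. Left-hand side of both: the ylide, with N3 formally positive and double-bonded to the methylene carbon C2, C9 formally negative between N3 and C6, and C6 double-bonded to C8, which bears two methyl groups. C5 is the carbon of one of those methyl groups, and H5 is one of its hydrogens. Right-hand side of both: the aminodiene, with both formal charges gone. The H5-C2 bond is new on this side, which makes C2 a methyl carbon on a neutral N3; the H5-C5 bond is lost. N3-C2 drops to a single bond, and C8-C6 drops to a single bond. C6-C9 rises to a double bond, and C5-C8 rises to a double bond. The changed group sits on C9 on each side: on the left on the formally negative carbon, on the right on one end of the C6-C9 double bond. That puts it on an atom whose bonds change, next to N3 and C6. Of the two carbons whose bonds to H5 change, C2 lies two bonds from C9 through N3, and C5 lies three bonds from C9 through C6 and C8.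

Right-hand side less left-hand side, taken between the reactant and the product, each at its lowest located minimum: that is either member's reaction energy; the structures of reactants and products were optimised once, at B3LYP-D3(BJ)/def2-SVP, and both levels use them; gas phase and electronic energy are common to the four reaction energies; a difference of 1.0 kcal/mol or less is too close to call; above that, the lower reaction energy is the more negative or less positive one.

The cyano member has a reaction energy of -11.0 kcal/mol at B3LYP/def2-SVP, the ethyl member one of -20.3 kcal/mol, so that the ethyl member lies 9.3 kcal/mol lower.

At B3LYP-D3(BJ)/def2-SVP the cyano member shows a reaction energy of -11.5 kcal/mol, the ethyl member one of -20.5 kcal/mol: the ethyl member is lower in reaction energy by 9.0 kcal/mol.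

The difference, the ethyl member's reaction energy less the cyano member's, is itself a reaction energy: that of a formal exchange, the ethyl member's reaction run forwards and the cyano member's run backwards.

From B3LYP/def2-SVP to B3LYP-D3(BJ)/def2-SVP, -0.5 kcal/mol is the shift of the cyano member's reaction energy and -0.2 kcal/mol that of the ethyl member's; that takes the difference from -9.3 kcal/mol to -9.0 kcal/mol: a change of 0.3 kcal/mol.

From 63 reactions of this class 58 pairs were formed and counted: a reaction energy shifts by 1.0 kcal/mol in the median, a difference by 0.4 kcal/mol (sizes only); eight in ten differences change by 1.0 kcal/mol at most; a lower member is named at B3LYP/def2-SVP in 50 pairs; at B3LYP-D3(BJ)/def2-SVP that member stays lower in 49, gives way in none, and the call is too close in 1; the pairs counted for the class include this pair.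

Looking ahead to the next pair of this class, carry the difference at B3LYP/def2-SVP over unchanged; eight times out of ten the difference at B3LYP-D3(BJ)/def2-SVP lies within 1.0 kcal/mol of that; the ranking is kept in 49 of 50 ranked pairs; a difference changes by 0.4 kcal/mol in the median, a reaction energy on its own shifts by 1.0 kcal/mol: at least twice as much; the accuracy of either level is not what these counts test.

The rule, applied to this pair, misses by 0.3 kcal/mol, within the 1.0 kcal/mol allowed; the ethyl member stays the lower member, at B3LYP/def2-SVP and at B3LYP-D3(BJ)/def2-SVP.

How often such an estimate holds was counted on some computed cases of the class; for further cases it may hold less often.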